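Notes on this one, starting from what sits where in the drawing: `C1CC1[N+:2](=[CH2:9])[O-:6].C/[CH:7]=[N:8]/C>>C[C@H:7]1[O:6][N:2](C2CC2)[CH2:9][N:8]1C`. As drawn, from left to right, this step is a 1,3-dipolar cycloaddition of a nitrone to an imine.

The nitrone is `C1CC1[N+:2](=[CH2:9])[O-:6]`. Its central atom N2 carries a formal positive charge and three groups: a cyclopropyl group, O6 with a formal negative charge, and the methylene carbon C9, joined to N2 by a double bond. C9 bears two hydrogens besides that double bond. The cyclopropyl group is attached through one carbon of its three-membered ring, and that ring is drawn intact on both sides of the arrow. The imine is `C/[CH:7]=[N:8]/C`. C7 bears one methyl group and one hydrogen, and N8 bears one methyl group. C7 and N8 are joined by a double bond. Those two methyl groups and the hydrogen on C7 are all that the imine carries.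

Now pair up the ends: the methylene carbon of the nitrone meets the imine nitrogen, and the nitrone oxygen meets the imine carbon. C9-N8 forms, and O6-C7 forms. C9-N2 drops to a single bond, and N8-C7 drops to a single bond. N2 and O6 stay joined. At the saddle point the reacting atoms form a ring of five atoms, and the shape is endo.

The product is `C[C@H:7]1[O:6][N:2](C2CC2)[CH2:9][N:8]1C`. What is new in it is a five-membered ring holding two nitrogens from the nitrone and imine partners, one oxygen and two carbons. The formal charges on N2 and O6 are gone, and C7 is now a stereocentre bearing its methyl group, its hydrogen, O6 and N8.

The geometries come from B3LYP-D3(BJ)/def2-SVP; the barriers, electronic energies in the gas phase, count from the separated molecules. At B3LYP-D3(BJ)/def2-SVP this step's barrier is 15.5 kcal/mol, at B3LYP-D3(BJ)/def2-TZVP 19.5 kcal/mol: a move by +4.0 kcal/mol. For that change the class's median is +5.1 kcal/mol over 56 steps computed alike; eight of ten lie between +4.1 kcal/mol and +6.5 kcal/mol; this step lies under the lower end of that span. Add the class's median to a barrier at B3LYP-D3(BJ)/def2-SVP: in eight of ten or more of these steps the sum lay within 1.4 kcal/mol of the barrier at B3LYP-D3(BJ)/def2-TZVP; on a next step of the class allow for as much. This step's own sum, 20.6 kcal/mol, misses its barrier at B3LYP-D3(BJ)/def2-TZVP by 1.1 kcal/mol: within the allowance; that allowance is the span's longer side: a step can lie beyond the nearer end of the span and within the allowance; without the median added the miss is 4.0 kcal/mol; this step is one of the 56 steps counted.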